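Start with what the two molecules carry at the atoms that will react. The diene `C[C:5](=[CH2:7])/[CH:4]=[CH:3]/Cl` has a chlorine on C3, at one end of its four-carbon chain. At the other end stands C7, a bare methylene end, and its neighbour C5 bears a methyl group. Between C3 and C5 lies C4, with one hydrogen and no group of its own. The alkyne `C[C:2]#[C:6]C#N` has two different ends as well: C2 bears a methyl group and C6 bears the cyano group.

Which atoms can meet which? Either alkyne carbon can bond to either diene end, and that gives two orientations. On path 2, C7-C6 forms and C3-C2 forms, as drawn in `C[C:5](=[CH2:7])/[CH:4]=[CH:3]/Cl.C[C:2]#[C:6]C#N>>C[C:5]1=[CH:4][C@@H:3](Cl)[C:2](C)=[C:6](C#N)[CH2:7]1`. Its product is `C[C:5]1=[CH:4][C@@H:3](Cl)[C:2](C)=[C:6](C#N)[CH2:7]1`, where the chlorine-bearing C3 is joined to the methyl-bearing C2. On path 1, C7-C2 forms and C3-C6 forms, as drawn in `C[C:5](=[CH2:7])/[CH:4]=[CH:3]/Cl.C[C:2]#[C:6]C#N>>C[C:5]1=[CH:4][C@H:3](Cl)[C:6](C#N)=[C:2](C)[CH2:7]1`. Its product is `C[C:5]1=[CH:4][C@H:3](Cl)[C:6](C#N)=[C:2](C)[CH2:7]1`, where the chlorine and the cyano group stand on neighbouring ring carbons. Each product is a six-membered ring with two ring double bonds. The change in the diene chain and the alkyne reads the same on both paths: C5-C4 rises to a double bond, C7-C5 drops to a single bond, C4-C3 drops to a single bond, and C2-C6 drops from a triple to a double bond. At the transition state of each path, the reacting atoms form a ring of six atoms.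

Which orientation should have the lower barrier? From these structures the forecaster reasoned that the chloro group and the methyl group on C5 would both push electron density toward C7. It reasoned that the cyano group would leave C2 as the carbon that a nucleophile attacks. That pairing would join C7 to C2 and C3 to C6. It thought that path 2 would press the chlorine-bearing C3 against the methyl-bearing C2. The forecaster expected that path 1 would have the lower barrier.

Here the level is ωB97M-V/def2-TZVP//B3LYP-D3(BJ)/def2-SVP in the gas phase, energies are told in electronic energy and a barrier is measured from the separated molecules, save where something else is named. The blind forecast that path 1 would have the lower barrier does not hold: the barrier in electronic energy above the separated molecules at ωB97M-V/def2-TZVP//B3LYP-D3(BJ)/def2-SVP in the gas phase on path 2, 23.2 kcal/mol, and that on path 1, 24.1 kcal/mol, are about the same.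

For the gap between the two saddle points, the barrier in electronic energy above the separated molecules at ωB97M-V/def2-TZVP//B3LYP-D3(BJ)/def2-SVP in the gas phase of path 1 and that of path 2 lie 0.9 kcal/mol apart, which counts as about the same. Path 2 and path 1 lie too close to name a winner.

How far have the new bonds come at each saddle point? Charges are IAO charges and bond orders are Wiberg bond orders in the IAO basis, at B3LYP-D3(BJ)/def2-SVP. Along the reaction coordinate, the transition state is early in both paths.

Take path 2. C7-C6 has covered 29% of the way to its product bond order at the transition state of path 2, and C3-C2 has covered 28% of the way to its product bond order. Read side by side, at the transition state of path 2, C7-C6 and C3-C2 are about equally far along.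

Now the other orientation, where the methylene end meets the methyl-bearing alkyne carbon. C7-C2 has covered 39% of the way to its product bond order at the transition state of path 1, and C3-C6 has covered 18% of the way to its product bond order. Read the same way, at the transition state of path 1, C3-C6 is less advanced than C7-C2.

What do the charges on the reacting carbons look like? For the diene ends, the two paths are about the same in the charge on C7 and the charge on C3, all at the transition state. Among the alkyne carbons the calculation has C6 with a charge of -0.11 e at the transition state of path 2, beside C2 with a charge of 0.02 e. The other orientation has C6 with a charge of -0.13 e at the transition state of path 1, beside C2 with a charge of 0.03 e.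

What about the two rings once they are closed? The reaction energy in electronic energy between the separate, relaxed molecules of the two sides at ωB97M-V/def2-TZVP//B3LYP-D3(BJ)/def2-SVP in the gas phase on path 2, -64.7 kcal/mol, and that on path 1, -64.3 kcal/mol, are about the same.

And the barriers at the level of the geometries? The barrier in electronic energy above the separated molecules at B3LYP-D3(BJ)/def2-SVP in the gas phase on path 2, 17.4 kcal/mol, and that on path 1, 17.0 kcal/mol, are about the same.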